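Look at `O=[C:4]1[CH2:9][C:6](C(=O)C(F)(F)F)=[CH:2][CH2:1][O:8]1` and start with what sits where. You have a ring of six atoms. C4 carries the ring carbonyl oxygen and is bonded to O8 and to the methylene carbon C9. O8 is bonded to the methylene carbon C1, C1 is joined to C2, C2 is double-bonded to C6, and C6 carries the trifluoroacetyl group and is bonded to C9.

What must change to reach `O=[C:4]=[O:8]` and `[CH2:1]=[CH:2][C:6](=[CH2:9])C(=O)C(F)(F)F`? Two bonds break, C9-C4 and C1-O8. O8-C4 rises to a double bond, so C4 leaves as carbon dioxide. C9-C6 and C2-C1 each rise to a double bond, and C6-C2 drops to a single bond.

The saddle point of this step and the minima on both sides were optimised at B3LYP-D3(BJ)/def2-SVP, and every other level here is a single point on those geometries. So you can ask two things. How high is the barrier, and how far does that number differ from level to level? The level is B3LYP-D3(BJ)/def2-SVP in the gas phase and the energies are given in electronic energy, unless something else is named; a barrier is counted from the reactant at its lowest located minimum.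

Take the shifts one at a time. What happens when you change the basis set alone? Going from B3LYP-D3(BJ)/def2-SVP to B3LYP-D3(BJ)/6-31G(d)//B3LYP-D3(BJ)/def2-SVP, in electronic energy in the gas phase, lowers the barrier, counted from the reactant at its lowest located minimum, by 1.1 kcal/mol. Now turn to another functional and basis set: going from B3LYP-D3(BJ)/def2-SVP to M06-2X/6-311+G(d,p)//B3LYP-D3(BJ)/def2-SVP, in electronic energy in the gas phase, raises the barrier, counted from the reactant at its lowest located minimum, by 6.5 kcal/mol. Take a third combination, and going from B3LYP-D3(BJ)/def2-SVP to ωB97M-V/def2-TZVP//B3LYP-D3(BJ)/def2-SVP, in electronic energy in the gas phase, raises the barrier, counted from the reactant at its lowest located minimum, by 6.1 kcal/mol. Then, for the remaining one, going from B3LYP-D3(BJ)/def2-SVP to ωB97X-D/6-311+G(d,p)//B3LYP-D3(BJ)/def2-SVP, in electronic energy in the gas phase, raises the barrier, counted from the reactant at its lowest located minimum, by 4.3 kcal/mol.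

And what are the barriers themselves? With the saddle point and the minima on both sides kept as optimised at B3LYP-D3(BJ)/def2-SVP, the barrier in electronic energy above the reactant at its lowest located minimum in the gas phase comes to 45.4 kcal/mol at B3LYP-D3(BJ)/def2-SVP, 44.3 kcal/mol at B3LYP-D3(BJ)/6-31G(d), 52.0 kcal/mol at M06-2X/6-311+G(d,p), 51.5 kcal/mol at ωB97M-V/def2-TZVP and 49.7 kcal/mol at ωB97X-D/6-311+G(d,p).

Now the two ends of the step: what separates the ring from its two fragments? The calculation arrives at a 7.1 kcal/mol reaction energy in electronic energy between the separate, relaxed molecules of the two sides at B3LYP-D3(BJ)/def2-SVP in the gas phase. Beside it stands a 7.9 kcal/mol reaction energy in electronic energy between the separate, relaxed molecules of the two sides at B3LYP-D3(BJ)/6-31G(d)//B3LYP-D3(BJ)/def2-SVP in the gas phase. Then comes a 5.8 kcal/mol reaction energy in electronic energy between the separate, relaxed molecules of the two sides at M06-2X/6-311+G(d,p)//B3LYP-D3(BJ)/def2-SVP in the gas phase. Next you have a 5.5 kcal/mol reaction energy in electronic energy between the separate, relaxed molecules of the two sides at ωB97M-V/def2-TZVP//B3LYP-D3(BJ)/def2-SVP in the gas phase. The remaining entry is a 4.4 kcal/mol reaction energy in electronic energy between the separate, relaxed molecules of the two sides at ωB97X-D/6-311+G(d,p)//B3LYP-D3(BJ)/def2-SVP in the gas phase.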